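What has to happen to the bonds in this step: `O=[C:6]=[CH:4]Cl.ClC=[C:3]=[O:5]>>O=[C:6]1[C@@H:4](Cl)/[C:3](=C\Cl)[O:5]1`?

As drawn, from left to right, this step is a [2+2] cycloaddition of two ketenes to a 4-alkylidene beta-lactone (the diketene type).

Two bonds have to be made, C4-C3 and C6-O5. Of the bonds already there, C4-C6 drops to a single bond, and C3-O5 drops to a single bond. Both reactants are the same compound, chloroketene, `O=C=CCl`, and the labels tell the two molecules apart. In one molecule they mark the carbon-carbon double bond: C6 is the central ketene carbon, and C4 is the end carbon, which carries a chlorine and a hydrogen. In the other they mark the carbon-oxygen double bond: C3 is the central ketene carbon and O5 is its oxygen, while the end carbon with its chlorine has no label. The product side holds one molecule, `O=[C:6]1[O:5]/[C:3](=C/Cl)[C@@H:4]1Cl`, built on a four-membered ring. In it, C4 is a stereocentre, drawn as one enantiomer. C3 is double-bonded to the unlabelled carbon that bears the second chlorine, and the drawing gives that double bond one definite geometry.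

Everything here is at B3LYP-D3(BJ)/def2-SVP in the gas phase, the geometries and harmonic frequencies too; throughout this class two molecules become one; both reaction energies are taken between the separate, relaxed molecules of the two sides, the reactant side's energy being taken off the product side's; free energies are for ideal gases at 298.15 K, each species at 1 atm. For this step the calculation gives a reaction energy of -37.3 kcal/mol in electronic energy and of -20.1 kcal/mol in free energy: its correction is +17.2 kcal/mol. +14.2 kcal/mol is the entropy term by itself: two freely moving molecules have become one, which trades translation and rotation for vibration; beside the entropy term stands +3.0 kcal/mol of zero-point energy and thermal enthalpy. Taking every class together, over 22,021 computed steps in which two molecules become one, none larger than 28 non-hydrogen atoms, the correction has a median of +18.1 kcal/mol, and four in five lie between +16.1 kcal/mol and +19.7 kcal/mol; for a similar step of a class not counted here: add 18.1 kcal/mol to its electronic reaction energy; margin 2.0 kcal/mol. That count is mostly of cycloadditions, though, and a whole class of any kind can lie outside its margin, often at about 15 kcal/mol. +17.4 kcal/mol is the median correction of 134 counted steps of this one class; four in five of them lie from +16.9 kcal/mol to +18.1 kcal/mol; this step lies inside that range. On a further step of the class the estimate of the reaction energy in free energy is its electronic reaction energy plus 17.4 kcal/mol, give or take 0.7 kcal/mol, as far as that range reaches from the median; neither margin says how accurate a reaction energy is at this level: each measures the spread of the correction. The coarser rule, worked on this step, gives -19.2 kcal/mol where the calculation has -20.1 kcal/mol: 0.9 kcal/mol apart, inside the coarser rule's margin of 2.0 kcal/mol. The class's rule, worked likewise: -37.3 kcal/mol plus 17.4 kcal/mol gives -19.9 kcal/mol, 0.2 kcal/mol from the computed -20.1 kcal/mol, inside the class's margin of 0.7 kcal/mol; the nearer estimate is the class's.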